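In `O=[C:6]=[CH:5]Cl.CCO[CH:2]=[CH2:4]>>CCO[C@@H:2]1[C:6](=O)[C@@H:5](Cl)[CH2:4]1`, which bonds between the labelled atoms have to be made, which have to give way, and what sits at those atoms? The step drawn here, read from left to right, is a [2+2] cycloaddition of a ketene with an alkene to a cyclobutanone. Two bonds form, C5-C4 and C6-C2. Gone is one bond from each of two double bonds: C5-C6 drops to a single bond, and C2-C4 drops to a single bond. The ketene `O=[C:6]=[CH:5]Cl` is chloroketene: C6 is its central carbon, carrying the oxygen, and C5 is its terminal carbon, carrying the chlorine and one hydrogen. The alkene `[CH2:4]=[CH:2]OCC` is ethyl vinyl ether: C2 is the vinyl carbon carrying the ethoxy group, and C4 is the methylene end. The product `CCO[C@H:2]1[CH2:4][C@H:5](Cl)[C:6]1=O` is one molecule whose ring has four members, all of them carbon. C2 and C5 are stereocentres in it, each drawn with a defined configuration. In this class two molecules become one; a reaction energy here is the product side's energy less the reactant side's, taken between the separate, relaxed molecules of the two sides; geometries, harmonic frequencies and energies are all computed at B3LYP-D3(BJ)/def2-SVP in the gas phase. The electronic reaction energy of this step, -28.8 kcal/mol, becomes -25.1 kcal/mol with zero-point energy: the correction amounts to +3.7 kcal/mol. The correction is a change in zero-point energy, the energy that every vibration keeps even at absolute zero: one molecule made from two has more vibrations than the two had together. Over all 22,029 computed steps in which two molecules become one, whatever their class, none larger than 28 non-hydrogen atoms, the median of the corrections is +4.5 kcal/mol and four in five fall between +3.4 kcal/mol and +5.6 kcal/mol; a step of an unknown class can go by this: add 4.5 kcal/mol to its electronic reaction energy, give or take 1.1 kcal/mol. That count is mostly of cycloadditions, though, and a whole class of any kind can lie outside its margin. Within the class, over 85 counted steps, the correction has its median at +4.1 kcal/mol; +3.5 kcal/mol to +5.0 kcal/mol holds four of five; the step told here stands inside that range. On a further step of the class the estimate of the reaction energy with zero-point energy is its electronic reaction energy plus 4.1 kcal/mol, give or take 0.9 kcal/mol, that range's farthest reach from its median; the margins told here describe the correction's spread, not the reaction energy's accuracy. Here the rule by the count of molecules yields -24.3 kcal/mol and the calculation -25.1 kcal/mol: a gap of 0.8 kcal/mol, inside that rule's margin of 1.1 kcal/mol. By the class's median, -28.8 kcal/mol plus 4.1 kcal/mol, the estimate for this step is -24.7 kcal/mol: a gap of 0.4 kcal/mol to the computed -25.1 kcal/mol, inside the class's margin of 0.9 kcal/mol; here the class's rule comes nearer.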